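Which bonds have to be made and broken when `O=[C:7]1[CH2:2][C:1](c2ccccn2)=[C:6](C(F)(F)F)[CH2:4][O:9]1>>O=[C:7]=[O:9].FC(F)(F)[C:6]([C:1](c1ccccn1)=[CH2:2])=[CH2:4]` runs from left to right, and what barrier does the step have?

The step drawn here, read from left to right, is a retro-hetero-Diels-Alder loss of carbon dioxide from a 3,6-dihydro-2-pyranone to a diene.

Good question, so let us take it slowly. Two bonds have to break, C2-C7 and C4-O9, and the list of bonds that form is empty: no two atoms that stand apart in the reactant end up joined. Each of the remaining changes is a change of order in a bond that is already there.

Now look at where those two bonds sit in `O=[C:7]1[CH2:2][C:1](c2ccccn2)=[C:6](C(F)(F)F)[CH2:4][O:9]1`. The molecule has a ring of six atoms: C7, C2, C1, C6, C4 and O9. C7 is the carbonyl carbon of a cyclic ester. It bears a doubly bonded oxygen with no label, and it is joined to the ring oxygen O9 and to C2. C2 is a methylene carbon that links C7 to C1. C4 is a second methylene carbon, and it links C6 to O9. C1 and C6 share the carbon-carbon double bond of the ring. C1 bears a pyridine ring, attached through the carbon next to the pyridine nitrogen, and C6 bears the trifluoromethyl group. Beyond these two groups, the reacting atoms carry only hydrogens and the carbonyl oxygen.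

Breaking C2-C7 and C4-O9 splits the ring into two molecules. O9-C7 rises to a double bond, which gives `O=C=O`. C2-C1 and C6-C4 each rise to a double bond and C1-C6 drops to a single bond, which gives the diene `[CH2:2]=[C:1]([C:6](=[CH2:4])C(F)(F)F)c1ccccn1`, with C2 and C4 as its methylene ends.

Counted from the reactant at its lowest located minimum; in this class one molecule passes through the saddle point; all at B3LYP-D3(BJ)/def2-SVP, geometries and harmonic frequencies too, as an ideal gas at 298.15 K and 1 atm.

A Gibbs free energy of activation adds to the electronic barrier the changes in zero-point energy, thermal enthalpy and, times minus the temperature, entropy.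

40.5 kcal/mol in electronic energy, 38.4 kcal/mol in free energy: a correction of -2.1 kcal/mol.

Four in five of 491 counted reactions of the class show a correction from -2.9 kcal/mol to -1.4 kcal/mol, median -2.2 kcal/mol; here it lies inside that range.

Among these reactions a correction of -2.2 kcal/mol brought the electronic barrier to the one in free energy, within a margin of 0.8 kcal/mol, in at least four cases in five.

What the median correction gives here, 38.3 kcal/mol, misses the computed 38.4 kcal/mol by 0.1 kcal/mol: inside the margin.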